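The first thought on seeing `CCC(=O)[C:2](/[CH:5]=[N:6]/C)=[CH:3]/[O:7][SiH:8](C)C>>CCC(=O)/[C:2](=[CH:5]/[N:6](C)[SiH:8](C)C)[CH:3]=[O:7]` is of the silicon: Si8 stands on O7 on the left side and on N6 on the right side, and the silyl group has moved along the chain from one heteroatom to the other. The step drawn here, read from left to right, is a 1,5-shift of a silyl group from oxygen to nitrogen. On the left, O7 is singly bonded to C3, C3 is joined by a double bond to C2, C2 carries C5, and C5 is joined by a double bond to N6, which bears a methyl group. Si8 carries one hydrogen and two methyl groups on both sides. A propanoyl group stands on C2 on both sides as well. On the right, the chain ends in a formyl group at C3 and an enamine nitrogen at N6. Two bonds are drawn to change at silicon: N6-Si8 forms and O7-Si8 breaks. Along the chain, C3-O7 and C2-C5 each rise to a double bond, while N6-C5 and C2-C3 each drop to a single bond.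

The forecaster reasoned that silicon would accept a fifth neighbour readily. It thought that a single transition state should carry the silicon bonded to both heteroatoms at once, with the two partial bonds on opposite sides of the silicon. The forecaster assumed that the carbon framework would already hold O7 and N6 within reach of each other, and that no large distortion would be needed. The forecaster inferred one figure for the barrier from this reach. For the lengths, the forecaster expected both partial bonds to be stretched beyond normal single bonds. The forecaster reasoned that the breaking O7-Si8 bond would be the tighter of the two. The forecaster argued that N6-Si8 should stand longer, since that bond would be formed from a distance. The forecaster judged that the exchange would be nearly symmetric, and it concluded that the transition state should stand central on the path.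

The calculation takes up the energies next. The level is PBE0-D3(BJ)/def2-TZVP//B3LYP-D3(BJ)/def2-SVP in the gas phase and the energies are given in electronic energy, unless something else is named; a barrier is counted from the reactant at its lowest located minimum. The two ends of the step are linked by a reaction energy in electronic energy between the separate, relaxed molecules of the two sides at PBE0-D3(BJ)/def2-TZVP//B3LYP-D3(BJ)/def2-SVP in the gas phase that comes to -2.8 kcal/mol. The step itself comes with a 1.0 kcal/mol barrier in electronic energy above the reactant at its lowest located minimum at PBE0-D3(BJ)/def2-TZVP//B3LYP-D3(BJ)/def2-SVP in the gas phase. The blind forecast of 26.0 kcal/mol for the barrier in electronic energy above the reactant at its lowest located minimum at PBE0-D3(BJ)/def2-TZVP//B3LYP-D3(BJ)/def2-SVP in the gas phase lies 25.0 kcal/mol over the calculated value.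

The geometry comes next, with the silicon on its way between the two heteroatoms. The optimised reactant has O7-Si8 at 1.74 Å at the reactant end of the path. The optimised transition state has O7-Si8 at 1.87 Å at the transition state. The forecast of 2.05 Å for O7-Si8 is 0.18 Å longer than the calculated value. On the nitrogen side the same structure has N6-Si8 at 2.06 Å. The forecast of 2.15 Å for N6-Si8 is 0.09 Å longer than the calculated value and counts as a hit. The silyl group comes to rest with N6-Si8 at 1.86 Å at the product end of the path.

The motion that crosses the barrier has a single imaginary frequency of 105i cm-1. Of the stretching of the two forming and breaking bonds in the imaginary mode, N6-Si8 makes up 60%, and of the stretching of the two forming and breaking bonds in the imaginary mode, O7-Si8 makes up 40%.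

The bond orders are of Wiberg's kind, in the IAO basis and the charges are IAO charges, at B3LYP-D3(BJ)/def2-SVP. How far have the bonds changed at the transition state? At silicon the calculation has a bond order of 0.48 for N6-Si8 at the transition state and a bond order of 0.49 for O7-Si8. The carbon chain and its oxygen and nitrogen ends show a bond order of 1.38 for C3-O7, a bond order of 1.68 for N6-C5 and a bond order of 1.42 for C2-C3.

The charges on the three atoms at the moving group complete the account. The migrating silicon shows a charge of 1.13 e on Si8 at the reactant end of the path and a charge of 1.08 e on Si8 at the transition state. Its old partner shows a charge of -0.50 e on O7 at the reactant end of the path and a charge of -0.47 e on O7 at the transition state. Its new partner shows a charge of -0.26 e on N6 at the reactant end of the path and a charge of -0.25 e on N6 at the transition state.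

In terms of progress, N6-Si8 has covered 57% of the way to its product bond order, and O7-Si8 has covered 34% of the way to its product bond order. On average the two forming and breaking bonds stand at 46% of their change in bond order. As to the position of the saddle point on the path, the blind forecast that the transition state would be central holds: the saddle point is central.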